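I start at the reactant end, with every bond still as drawn. The molecule is `C=C1[CH-:6][C@H:9](N)[N+:3]1=C`. I read it atom by atom. There is a four-membered ring. N3 is in it and carries a formal positive charge and an exocyclic methylene group. C9 is in it, bonded to N3, and bears the amino group. C6 is in it too, bonded to C9, and carries the formal negative charge. The fourth ring atom is a carbon with its own exocyclic methylene group, and it links C6 to N3.

Now the product, `C=C(/[CH:6]=[CH:9]/N)[N:3]=C`. No ring is left. N3 is neutral and keeps its methylene group. C6 and C9 are joined by a double bond, and the amino group still stands on C9. The formal charges are gone.

What has to happen is then clear from the drawings. C9-N3 breaks, and that opens the ring. C6-C9 rises to a double bond. The whole reaction is `C=C1[CH-:6][C@H:9](N)[N+:3]1=C>>C=C(/[CH:6]=[CH:9]/N)[N:3]=C`.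

I have three questions. How high is the barrier to opening this ring? Where along the path does the transition state lie? How does C9-N3 stand at points further along, and what is the energy there?

I need conventions before I touch a number. For the energies: barriers are counted from the minimum at the reactant end of the path; unless something else is named they are given in electronic energy, in the gas phase, at B3LYP-D3(BJ)/def2-SVP. For the bonds: by bond order is meant the Wiberg bond order in the IAO basis, by charge the IAO charge.

I take the shape of the path as a whole. In the calculation, the path has a single stage. That leaves one saddle point to locate.

Where is it? Computed along the path, the transition state comes at 19% of the stretch of the path in which the bonds change. I want the ring bond and the energy at that very place, and there I find that at 19% of the stretch of the path in which the bonds change the electronic energy at B3LYP-D3(BJ)/def2-SVP in the gas phase is 1.1 kcal/mol above the minimum at the reactant end of the path, with C9-N3 at 1.74 Å (bond order 0.61). As for its character, judged by how far the bond changes have come, the transition state is early.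

Now the height. The ring opening has a barrier in electronic energy above the minimum at the reactant end of the path at B3LYP-D3(BJ)/def2-SVP in the gas phase that comes to 1.1 kcal/mol. A second level on the same geometry yields a barrier in electronic energy above the minimum at the reactant end of the path at ωB97M-V/def2-TZVP//B3LYP-D3(BJ)/def2-SVP in the gas phase that comes to 1.7 kcal/mol.

I move on past the saddle point and keep my eye on the breaking bond. How far along must I go until its change is at the midpoint? By the bond order, C9-N3 reaches half of its change at 38% of the stretch of the path in which the bonds change.

Next I stop in the middle of the stretch. The thing to look at is the distance between C9 and N3, and what bond order remains between them. The optimised path shows that at 50% of the stretch of the path in which the bonds change the electronic energy at B3LYP-D3(BJ)/def2-SVP in the gas phase is 4.9 kcal/mol below the minimum at the reactant end of the path, with C9-N3 at 2.02 Å (bond order 0.27).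

One stop is left, at the product end. I look at the same pair of atoms again, and at the energy of the open chain. Here at 99% of that stretch the energy is -26.3 kcal/mol, with C9-N3 at 2.37 Å (bond order 0.05).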